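`Fc1cc(F)cc([C:2]2=[C:5](C(F)(F)F)[CH2:7][N:1]=[N:4][CH2:3]2)c1`

Two bonds have to break, C7-N1 and C3-N4, and no new bond has to be made between atoms that start out apart; the rest of the change is a reshuffling of bond orders around the ring, in this reaction: `Fc1cc(F)cc([C:2]2=[C:5](C(F)(F)F)[CH2:7][N:1]=[N:4][CH2:3]2)c1>>Fc1cc(F)cc([C:2]([C:5](C(F)(F)F)=[CH2:7])=[CH2:3])c1.[N:1]#[N:4]`. On the left stands `Fc1cc(F)cc([C:2]2=[C:5](C(F)(F)F)[CH2:7][N:1]=[N:4][CH2:3]2)c1`, a six-membered ring of four carbons and two nitrogens, with the ring atoms running C2, C5, C7, N1, N4, C3 and back to C2. On the right stand the diene `C=C(C(=C)C(F)(F)F)c1cc(F)cc(F)c1` and dinitrogen, `N#N`. The step drawn here, read from left to right, is a retro-Diels-Alder loss of dinitrogen from a 3,6-dihydropyridazine to a diene.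

As a synthetic chemist, I start by going around the ring of the drawn reactant. It holds two double bonds, C5-C2 between carbons and N4-N1 between nitrogens, on opposite sides of the ring. C7 and C3 are the two methylene carbons that link these two units. Each has a nitrogen on one side and a carbon of the C5-C2 unit on the other: C7 joins N1 to C5, and C3 joins N4 to C2.

Now the bookkeeping. C7-N1 breaks and C3-N4 breaks, so the ring opens at two places and the two nitrogens leave as one small molecule. N4-N1 rises to a triple bond. C7-C5 rises to a double bond, and so does C2-C3. C5-C2 drops to a single bond. One molecule goes in and two come out, and the four carbons C3, C2, C5 and C7 end up as an open chain with a double bond at each end.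

Next, what the reacting atoms carry. C2 bears a phenyl ring with fluorine atoms at both positions meta to the point of attachment. C5 bears a trifluoromethyl group. So the two inner carbons of the new diene each hold one substituent, and these two groups stand on neighbouring carbons. C3 and C7 carry only their hydrogens, in the ring as drawn and again as the methylene ends of the diene. N1 and N4 carry no substituent at all. The bonds within the difluorophenyl group and the trifluoromethyl group stay as drawn on both sides of the arrow.

A bond's progress is the share made of its change in Wiberg bond order from end to end of the path; the energies, electronic, in the gas phase, at B3LYP-D3(BJ)/def2-SVP, count from the minimum at the reactant end of the path. This step's barrier is 10.4 kcal/mol and its reaction energy -31.5 kcal/mol. The saddle point in numbers: C7-N1 1.84 Å (bond order 0.57) and C3-N4 1.84 Å (bond order 0.58). 40%: so far, on the mean, the two breaking bonds have come at the saddle point; over 274 steps of the class, computed alike, the median is 38%, and the middle eight tenths run from 35% to 41%: this step lies at the upper edge of that span, within a point of its end. Halved at the median of their reaction energies, -31.5 kcal/mol, these steps show a median of 38% at the saddle points of the more downhill half and of 39% in the other half: within a point of each other: in this class the two halves do not part; this step is of the more downhill half. Three classes, computed alike and ordered by their median reaction energies, each with that median and, behind it, the median of how far the bonds have come at its saddle points: this step's class, 274 steps: -31.5 kcal/mol, 38%; a hetero-Diels-Alder reaction of a diene with a heterodienophile, 614 steps: -15.4 kcal/mol, 43%; a loss of dinitrogen from a 2,5-disubstituted tetrazole to a nitrile imine, 74 steps: +20.4 kcal/mol, 68%. In this step's class the bonds have come within 3 points of the class's median in eight of ten or more of the steps: so much to allow for on a next step of the class. With the geometries unchanged, a better level, ωB97M-V/def2-TZVP, gives this step a reaction energy of -37.2 kcal/mol. At ωB97M-V/def2-TZVP the median reaction energy for this step's class would be about -36 kcal/mol in place of -31.5 kcal/mol.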